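Which bonds have to be made and broken in `C[C:7](=O)[N:5](C)/[CH:8]=[N:9]/c1ccncc1>>C[C:7](=O)[N:9](c1ccncc1)/[CH:8]=[N:5]/C`? C7-N9 forms and C7-N5 breaks. What kind of step links the two structures?

As drawn, from left to right, this step is a 1,3-shift of an acyl group between the two nitrogens of an amidine.

What does each reacting atom carry in the reactant? C7 is the carbonyl carbon of an acetyl group, bonded to its oxygen and its methyl carbon, and its third bond goes to N5. N5 also bears a methyl group and is singly bonded to C8. C8 carries one hydrogen and a double bond to N9. N9 has the pyridine ring as its other substituent, attached at the ring carbon para to the ring nitrogen.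

What happens along the chain of N5, C8 and N9? N5-C8 rises to a double bond, and C8-N9 drops to a single bond.

What is new in the product? N9 now has three single bonds, to C7, to C8 and to the ring. N5 now has its methyl group and the double bond to C8.

Geometries from B3LYP-D3(BJ)/def2-SVP; on them electronic energies in the gas phase, barriers from the reactant at its lowest located minimum. 39.2 kcal/mol at B3LYP/def2-SVP, 38.7 kcal/mol at B3LYP-D3(BJ)/def2-SVP: this step's barrier moves by -0.5 kcal/mol between the two. Eight of ten of the 76 steps of its class computed alike show a move between -1.0 kcal/mol and +0.7 kcal/mol, with a median of -0.2 kcal/mol: this step lies inside that span. The class's median move is small, -0.2 kcal/mol, so it is the allowance that counts; for a next step computed alike expect the barrier at B3LYP-D3(BJ)/def2-SVP within 0.9 kcal/mol of its barrier at B3LYP/def2-SVP plus the class's median: eight of ten or more of the counted steps lay inside. Taken as it is, this step's barrier at B3LYP/def2-SVP misses the one at B3LYP-D3(BJ)/def2-SVP by 0.5 kcal/mol; the sum with the median, 39.0 kcal/mol, is 0.3 kcal/mol off, within the allowance. The 76 steps counted do not include this step.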